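`COC(=O)C[C:5](=[O:1])[Si:7](C)(C)C`

Three groups sit on C5 in the molecule on the left: the trimethylsilyl group through Si7, the carbonyl oxygen O1, and a methylene carbon that carries a methyl ester group. One methylene carbon separates C5 from the ester's carbonyl carbon. The step as drawn is `COC(=O)C[C:5](=[O:1])[Si:7](C)(C)C>>COC(=O)C[C:5][O:1][Si:7](C)(C)C`.

The step drawn here, read from left to right, is a 1,2-shift of silicon from carbon to oxygen in an acylsilane.

What is each molecule? The left side is `COC(=O)CC(=O)[Si](C)(C)C`, an acylsilane that is also a methyl ester. The right side is `COC(=O)C[C]O[Si](C)(C)C`, a carbene carrying a trimethylsilyloxy group, and a methyl ester as well. Each side is one neutral molecule, and the two hold the same atoms.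

Which bonds differ between the two sides? Si7-O1 is new on the product side, and Si7-C5 is gone from it. C5-O1 drops to a single bond.

What does that leave at the reacting atoms? C5, the carbene carbon, carries no formal charge and has two bonds as drawn. O1 bridges C5 and Si7, each through a single bond.

The class is one in which one molecule becomes another; both reaction energies are taken between the reactant and the product, each at its lowest located minimum, the reactant side's energy being taken off the product side's; the geometries, the harmonic frequencies and the energies all come from one level, B3LYP-D3(BJ)/def2-SVP in the gas phase. The electronic reaction energy of this step, 31.2 kcal/mol, becomes 30.0 kcal/mol with zero-point energy: the correction amounts to -1.2 kcal/mol.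

Zero-point energy is what vibrations hold even at absolute zero; as many molecules leave as entered, and what changes is how stiff the vibrations are. Taking every class together, over 14,077 computed steps in which one molecule becomes another, none larger than 26 non-hydrogen atoms, the corrections centre on a median of 0.0 kcal/mol, with four in five between -0.9 kcal/mol and +1.8 kcal/mol; so a step of no known class is estimated by its electronic reaction energy unchanged, with 1.8 kcal/mol as the margin.

Within the class, over 105 counted steps, the correction has its median at -0.7 kcal/mol; -0.9 kcal/mol to -0.3 kcal/mol holds four of five; the step told here stands under that range. Knowing the class sharpens the estimate: take 0.7 kcal/mol off the electronic reaction energy of a further step to reach the one with zero-point energy, margin 0.4 kcal/mol (how far that range reaches from its median); such a margin covers the correction alone and says nothing of how accurate either reaction energy is.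

This step by the coarser rule: 31.2 kcal/mol unchanged, against 30.0 kcal/mol from the calculation, a gap of 1.2 kcal/mol, inside that rule's margin of 1.8 kcal/mol. With the class's median instead, 31.2 kcal/mol less 0.7 kcal/mol makes 30.5 kcal/mol, 0.5 kcal/mol away from the computed 30.0 kcal/mol, outside the class's margin of 0.4 kcal/mol; on this step the class's rule is the closer of the two. With the geometries unchanged, a better level, ωB97M-V/def2-TZVP, gives this step an electronic reaction energy of +24.0 kcal/mol.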